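`N#CC/C=[C:2]1/[CH2:8][C:7](=O)[O:4]1`

The reactant is built around a four-membered lactone ring. C7 carries the carbonyl oxygen and is bonded to O4 and to the methylene carbon C8. C2 stands between C8 and O4 and carries an exocyclic double bond, whose outer carbon bears a methylene group with the cyano group on it. The step as drawn is `N#CC/C=[C:2]1/[CH2:8][C:7](=O)[O:4]1>>N#CCC=[C:2]=[CH2:8].O=[C:7]=[O:4]`. The step drawn here, read from left to right, is a loss of carbon dioxide from a 4-alkylidene beta-lactone to an allene. The bonds C8-C7 and O4-C2 break. C8-C2 rises to a double bond, and C7-O4 gains double-bond character.

The forecaster reasoned that the stable carbon dioxide and the opened ring would outweigh the cost of forming an allene, and that the step should release energy. The forecaster expected partial charge separation at C2 and O4 as the oxygen departed. It reasoned that allyl-cation character at C2 would lower the barrier, but that premise is mistaken, since a positive charge at C2 would have vinyl-cation character instead.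

For the numbers that follow, barriers are counted from the reactant at its lowest located minimum; unless something else is named they are given in electronic energy, in the gas phase, at ωB97M-V/def2-TZVP//B3LYP-D3(BJ)/def2-SVP. At the saddle point the calculation finds a barrier in electronic energy above the reactant at its lowest located minimum at ωB97M-V/def2-TZVP//B3LYP-D3(BJ)/def2-SVP in the gas phase that comes to 51.5 kcal/mol. The blind forecast of 32.0 kcal/mol for the barrier in electronic energy above the reactant at its lowest located minimum at ωB97M-V/def2-TZVP//B3LYP-D3(BJ)/def2-SVP in the gas phase lies 19.5 kcal/mol under the calculated value.

The climb can be counted in several kinds of energy, beginning from the bare electronic one. The first correction brings a barrier in electronic energy with zero-point energy above the reactant at its lowest located minimum at ωB97M-V/def2-TZVP//B3LYP-D3(BJ)/def2-SVP in the gas phase that comes to 48.3 kcal/mol. The next kind of energy comes with a barrier in enthalpy above the reactant at its lowest located minimum at ωB97M-V/def2-TZVP//B3LYP-D3(BJ)/def2-SVP in the gas phase that comes to 48.8 kcal/mol. The free energy of activation is the difference in Gibbs free energy between the saddle point and the reactant, the quantity that enters the rate of a step at a given temperature and standard state. The harmonic vibrations yield a barrier in free energy (harmonic, 1 atm) above the reactant at its lowest located minimum at ωB97M-V/def2-TZVP//B3LYP-D3(BJ)/def2-SVP in the gas phase that comes to 47.5 kcal/mol. A different treatment of the vibrations leads to a barrier in free energy (low modes after Grimme, 1 atm) above the reactant at its lowest located minimum at ωB97M-V/def2-TZVP//B3LYP-D3(BJ)/def2-SVP in the gas phase that comes to 47.9 kcal/mol. The standard state comes at the end of this series, with a barrier in free energy (harmonic, 1 M) above the reactant at its lowest located minimum at ωB97M-V/def2-TZVP//B3LYP-D3(BJ)/def2-SVP in the gas phase that comes to 47.5 kcal/mol and a barrier in free energy (low modes after Grimme, 1 M) above the reactant at its lowest located minimum at ωB97M-V/def2-TZVP//B3LYP-D3(BJ)/def2-SVP in the gas phase that comes to 47.9 kcal/mol.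

The remaining question is where the count begins. Another starting point gives a barrier in electronic energy above the minimum at the reactant end of the path at ωB97M-V/def2-TZVP//B3LYP-D3(BJ)/def2-SVP in the gas phase that comes to 51.5 kcal/mol.

The step leads to the allene `C=C=CCC#N` and to carbon dioxide, `O=C=O`. The path ends with a reaction energy of -1.0 kcal/mol in electronic energy between the minima at the two ends of the path at ωB97M-V/def2-TZVP//B3LYP-D3(BJ)/def2-SVP in the gas phase. The geometry method shows a reaction energy of -3.1 kcal/mol in electronic energy between the minima at the two ends of the path at B3LYP-D3(BJ)/def2-SVP in the gas phase. The products stand at a reaction energy of 1.3 kcal/mol in electronic energy between the separate, relaxed molecules of the two sides at ωB97M-V/def2-TZVP//B3LYP-D3(BJ)/def2-SVP in the gas phase. The blind forecast of -20.0 kcal/mol for the reaction energy in electronic energy between the separate, relaxed molecules of the two sides at ωB97M-V/def2-TZVP//B3LYP-D3(BJ)/def2-SVP in the gas phase lies 21.3 kcal/mol under the calculated value.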